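`CC[C:3]#[N+:8][CH2-:7].COC(=O)C[C:1]#[CH:6]>>CC[C:3]1=[N:8][CH2:7][CH:6]=[C:1]1CC(=O)OC`

`[CH:3]#[N+:8][CH2-:7].COC(=O)C[C:1]#[CH:6]>>COC(=O)C[C:1]1=[CH:6][CH2:7][N:8]=[CH:3]1`

Taken from left to right as drawn, each of the two reactions is a 1,3-dipolar cycloaddition of a nitrile ylide to an alkyne.

One group separates the two: the ethyl member has an ethyl group on C3, and the hydrogen member has a hydrogen atom there. The left-hand side of each holds two molecules. One is the nitrile ylide, with C3 triply bonded to the positive N8 and N8 bonded to the negative methylene carbon C7. The other is the alkyne, the same one in both members: C6 is its terminal carbon, and C1, its inner carbon, bears a methylene carrying the methyl ester group. The right-hand side of each holds one neutral molecule with a five-membered ring. Its ring atoms, in order, are C3, N8, C7, C6 and C1. New on the right are the single bonds C3-C1 and C7-C6. The alkyne's triple bond is gone: C1-C6 is drawn double on the right. The ylide's triple bond to nitrogen is also drawn double there, and the formal charges on N8 and C7 are gone. The changed group sits directly on C3, an atom whose bonds change, on both sides: on the left at the carbon end of the ylide, on the right on the ring carbon double-bonded to nitrogen.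

The structures of reactants and products were optimised once, at B3LYP-D3(BJ)/def2-SVP, and both levels use them; either member's reaction energy is a difference between the separate, relaxed molecules of the two sides: right-hand side less left-hand side; the reaction energies compared are electronic ones, for the gas phase; a difference of 1.0 kcal/mol or less is too close to call; above that, the lower reaction energy is the more negative or less positive one.

At M06-2X/def2-TZVP the reaction energy of the ethyl member is -93.6 kcal/mol and that of the hydrogen member -92.3 kcal/mol, so that the ethyl member lies 1.3 kcal/mol lower.

Taken at ωB97M-V/def2-TZVP, the reaction energy is -98.6 kcal/mol in the ethyl member's case and -96.7 kcal/mol in the hydrogen member's: a difference of 1.9 kcal/mol, and the ethyl member lies lower.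

Subtracting the ethyl member's reaction energy from the hydrogen member's gives the energy of a formal exchange: the hydrogen member's reaction forwards, the ethyl member's backwards.

Between M06-2X/def2-TZVP and ωB97M-V/def2-TZVP the shifts in reaction energy are -5.0 kcal/mol for the ethyl member, -4.4 kcal/mol for the hydrogen member; the difference between the two changes by 0.6 kcal/mol, from +1.3 kcal/mol to +1.9 kcal/mol.

From 305 reactions of this class 330 pairs were formed and counted: one reaction energy shifts by 4.7 kcal/mol and a pair's difference by 0.2 kcal/mol (median sizes); in eight pairs out of ten the difference changes by 0.5 kcal/mol at most; of 187 pairs with a lower member at M06-2X/def2-TZVP, that member is still the lower at ωB97M-V/def2-TZVP in 174, the other one in none, and the call is too close in 13; this pair is one of the pairs counted for the class.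

In the case of one more pair from this class, carry the difference at M06-2X/def2-TZVP over unchanged; eight times out of ten the difference at ωB97M-V/def2-TZVP lies within 0.5 kcal/mol of that; the lower member stays the lower in 174 of 187 pairs that can be ranked; for a single reaction energy the median shift is 4.7 kcal/mol: at least twice a difference's 0.2 kcal/mol; the 0.5 kcal/mol reflects how the differences scatter, not how accurate either level is.

For this pair the rule is off by 0.6 kcal/mol, a miss outside the 0.5 kcal/mol that covers eight pairs in ten; the ranking is the same both times: the ethyl member lies lower at M06-2X/def2-TZVP and at ωB97M-V/def2-TZVP.

How often such an estimate holds was counted on some computed cases of the class; for further cases it may hold less often.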